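`CN(C)C(=O)c1ccc[c:1]([N+:6]#[C-:4])c1`

A six-membered benzene ring carries two groups in a meta relation, with a single ring carbon bearing hydrogen between them. One is the dimethylamide group: its carbonyl carbon is bonded to the ring, and its nitrogen bears two methyl groups. The other stands on the ring carbon C1 and is an isocyano group, attached through N6, with C4 as its terminal atom. The two ring neighbours of C1 each bear hydrogen only. As drawn, N6 carries a formal positive charge and C4 a formal negative charge. The reaction reads `CN(C)C(=O)c1ccc[c:1]([N+:6]#[C-:4])c1>>CN(C)C(=O)c1ccc[c:1]([C:4]#[N:6])c1`. The step drawn here, read from left to right, is a rearrangement of an isocyanide to a nitrile.

The same atoms stand on the left and on the right: none enters and none leaves. C1-C4 forms and C1-N6 breaks, so the ring carbon C1 is bonded to carbon on the right where it is bonded to nitrogen on the left. These are the only two bonds that change, and both of them are at C1. C4 and N6 are joined by a triple bond in both drawings, and the right-hand structure has no formal charges. The dimethylamide group keeps all its bonds, and the meta relation of the two groups is the same on both sides.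

The drawings leave several questions open. Where on the path does the transition state lie? How high does it stand? At what stage of the stretch in which the bonds change is each of the two bonds half changed?

For following the two bonds, by bond order is meant the Wiberg bond order in the IAO basis. For the energies, unless something else is named, an energy here is an electronic energy at B3LYP-D3(BJ)/def2-SVP in the gas phase, and a barrier is counted from the minimum at the reactant end of the path.

Along the path, the atoms to look at are C4 and N6, and the quantities to read are their distances from C1. 49% into the stretch of the path in which the bonds change, the electronic energy at B3LYP-D3(BJ)/def2-SVP in the gas phase stands at 39.8 kcal/mol above the minimum at the reactant end of the path; C1-C4 is 1.75 Å long (bond order 0.49), C1-N6 is 1.63 Å long (0.65).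

The next thing to ask is the stage at which each bond reaches its midpoint. In the calculation, C1-C4 is half changed at 54% of the stretch of the path in which the bonds change, and C1-N6 is half changed at 57% of that stretch.

The attention now turns to the highest point of the path. The calculation places it as follows in the stretch: the transition state lies at 63% of that stretch. Its position has a verdict of its own: judged by how far the bond changes have come, the transition state is late. As for the profile as a whole, the path runs in one stage. The climb to the transition state comes out as a 42.1 kcal/mol barrier in electronic energy above the minimum at the reactant end of the path at B3LYP-D3(BJ)/def2-SVP in the gas phase. Beside it stands a 37.1 kcal/mol barrier in electronic energy above the minimum at the reactant end of the path at ωB97M-V/def2-TZVP//B3LYP-D3(BJ)/def2-SVP in the gas phase.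

Toward the far side of the stretch, the same two distances from C1 are again the thing to read. There, 98% into the stretch of the path in which the bonds change, the electronic energy at B3LYP-D3(BJ)/def2-SVP in the gas phase stands at 21.9 kcal/mol above the minimum at the reactant end of the path; C1-C4 is 1.49 Å long (bond order 0.99), C1-N6 is 2.21 Å long (0.05). The point at 98% of that stretch is not the path's end: its energy stands 41.2 kcal/mol above the minimum at the product end of the path. The calculation gives a reaction energy in electronic energy between the minima at the two ends of the path at B3LYP-D3(BJ)/def2-SVP in the gas phase that comes to -19.3 kcal/mol.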